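Notes to self: start from what sits on the reacting atoms, straight from the drawing: `COC(=O)[c:1]1nc[cH:7][n:2][n:8]1.CC(=O)[C:5]#[CH:6]>>COC(=O)[c:1]1nc[cH:7][c:5](C(C)=O)[cH:6]1.[N:2]#[N:8]`.

The step drawn here, read from left to right, is a Diels-Alder reaction of a triazine or pyridazine with an alkyne in which dinitrogen leaves in the same kinetic step.

From the saddle point the path followed at this level leads down to the aromatic ring and dinitrogen and passes the bicyclic adduct's geometry without stopping at a minimum.

C1 carries the methyl ester, and its ring neighbours are N8 and the unlabelled ring nitrogen. C7 carries one hydrogen, and its ring neighbours are N2 and the unlabelled ring carbon, which also carries a hydrogen. N2 and N8 are bonded to each other and carry nothing else. That left-hand molecule is the triazine: a six-membered ring with three nitrogens.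

Its partner is a terminal alkyne. C5 carries an acetyl group, C6 carries one hydrogen, and a triple bond joins the two.

The right-hand side has two molecules. One is a pyridine, a six-membered ring with a single nitrogen, in which the C5-C6 triple bond has become an aromatic bond. The other is dinitrogen, made of N2 and N8, now joined by a triple bond.

Two bonds are new, C1-C6 and C7-C5. Two are gone, C1-N8 and N2-C7. The ester-bearing carbon C1 is therefore tied to the hydrogen-bearing alkyne end, C6, and C7 is tied to the acetyl-bearing end, C5.

Of the six atoms in the pyridine ring, C5 and C6 come from the alkyne. The other four come from the triazine: C1, C7, the unlabelled carbon and the unlabelled nitrogen. In the new ring, C6 stands between the ester-bearing C1 and the acetyl-bearing C5, and C5 has C7 as its other neighbour.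

A reaction energy is the difference between the separate, relaxed molecules of the two sides; the geometries come from B3LYP-D3(BJ)/def2-SVP and stay the same at both levels; all energies are electronic energies in the gas phase.

At B3LYP/def2-SVP this step's reaction energy is -105.3 kcal/mol; at B3LYP-D3(BJ)/def2-SVP it is -108.8 kcal/mol: the reaction energy shifts by -3.5 kcal/mol.

In this class, with 156 steps counted, shifts run from -5.6 kcal/mol to -2.8 kcal/mol in eight cases of ten, with a median of -3.9 kcal/mol; this step, one of those counted, lies inside that span.

For a further step of this class, the estimate of the reaction energy at B3LYP-D3(BJ)/def2-SVP is the value at B3LYP/def2-SVP less 3.9 kcal/mol, usually to within 1.7 kcal/mol, that span's farthest reach from its median; that margin is on the change of level alone.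

On this step: -105.3 kcal/mol less 3.9 kcal/mol gives -109.2 kcal/mol; the value computed at B3LYP-D3(BJ)/def2-SVP is -108.8 kcal/mol; the two values lie 0.4 kcal/mol apart, inside the margin.

How often such an estimate holds was counted on some computed cases of the class; for further cases it may hold less often.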